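I start with what the four paths share. The diene is `C[C:2]1=[CH:4]C[CH:7]=[CH:3]1`: a ring of five carbons with a methyl group on C2. Its ends are C4 and C7, and one methylene links them in the ring. The dienophile is `O=C/[CH:6]=[CH:8]/Cl`, with the aldehyde group on C6 and the chlorine on C8. On every path, two new bonds form, each joining a diene end to a dienophile carbon. On every path, C2-C3 rises to a double bond. C4-C2 and C3-C7 each drop to a single bond, and C6-C8 drops to a single bond as well. At each transition state the reacting atoms form a ring of six atoms.

Now the fork. The meta paths join C4 to C6 and C7 to C8: `C[C:2]1=[CH:4]C[CH:7]=[CH:3]1.O=C/[CH:6]=[CH:8]/Cl>>C[C:2]1=[CH:3][C@H:7]2C[C@@H:4]1[C@H:6](C=O)[C@H:8]2Cl`. The para paths join C4 to C8 and C7 to C6: `C[C:2]1=[CH:4]C[CH:7]=[CH:3]1.O=C/[CH:6]=[CH:8]/Cl>>C[C:2]1=[CH:3][C@H:7]2C[C@@H:4]1[C@@H:8](Cl)[C@@H:6]2C=O`. Each pair then splits by name, exo and endo, with the same bonds under both names. I write down the four products. Exo meta gives `CC1=C[C@H]2C[C@@H]1[C@H](C=O)[C@H]2Cl`, and exo para gives `CC1=C[C@H]2C[C@@H]1[C@@H](Cl)[C@@H]2C=O`. Endo meta gives `CC1=C[C@H]2C[C@@H]1[C@@H](C=O)[C@@H]2Cl`, and endo para gives `CC1=C[C@H]2C[C@@H]1[C@H](Cl)[C@H]2C=O`.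

I fix my yardstick for the bonds: by bond order is meant the Wiberg bond order in the IAO basis, at B3LYP-D3(BJ)/def2-SVP. Three questions stay open. How far has each new bond come at each transition state? How high is each barrier? Which new bond has come further on each path?

I take exo meta. The optimised structure has 2.43 Å for C4-C6 and 2.09 Å for C7-C8 at the transition state of the exo meta path. The two forming bonds have made 37% of their change in bond order on average.

Exo para next. Its saddle point shows 2.07 Å for C4-C8 and 2.49 Å for C7-C6 at the transition state of the exo para path. The two forming bonds have made 36% of their change in bond order on average.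

Now endo meta. Here the structure has 2.70 Å for C4-C6 and 1.97 Å for C7-C8 at the transition state of the endo meta path. The two forming bonds have made 35% of their change in bond order on average.

Endo para comes last. Its saddle point shows 2.00 Å for C4-C8 and 2.69 Å for C7-C6 at the transition state of the endo para path. The two forming bonds have made 34% of their change in bond order on average.

I have the geometries, and I turn to the heights. All four paths start from the same two molecules. Barriers are counted from the separated molecules; unless something else is named they are given in electronic energy, in the gas phase, at ωB97M-V/def2-TZVP//B3LYP-D3(BJ)/def2-SVP. The calculation sets the four paths in rising order of the barrier in electronic energy above the separated molecules at ωB97M-V/def2-TZVP//B3LYP-D3(BJ)/def2-SVP in the gas phase: the endo para path, 11.2 kcal/mol, and the endo meta path, 12.2 kcal/mol, about the same; the exo para path, 13.6 kcal/mol, and the exo meta path, 14.2 kcal/mol, about the same. I put the two endo paths side by side: the barrier in electronic energy above the separated molecules at ωB97M-V/def2-TZVP//B3LYP-D3(BJ)/def2-SVP in the gas phase of the endo para path and that of the endo meta path lie 1.0 kcal/mol apart, which counts as about the same. I commit to that verdict: the endo para path and the endo meta path lie too close to name a winner. Now I set endo para beside each exo path. For exo para, the barrier in electronic energy above the separated molecules at ωB97M-V/def2-TZVP//B3LYP-D3(BJ)/def2-SVP in the gas phase of the endo para path lies 2.4 kcal/mol below that of the exo para path. For exo meta, the barrier in electronic energy above the separated molecules at ωB97M-V/def2-TZVP//B3LYP-D3(BJ)/def2-SVP in the gas phase of the endo para path lies 3.0 kcal/mol below that of the exo meta path. Across all four I note a range of 3.0 kcal/mol between the lowest and the highest value of the barrier in electronic energy above the separated molecules at ωB97M-V/def2-TZVP//B3LYP-D3(BJ)/def2-SVP in the gas phase in the series.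

Next I check the product side. In rising order of the reaction energy in electronic energy between the separate, relaxed molecules of the two sides at ωB97M-V/def2-TZVP//B3LYP-D3(BJ)/def2-SVP in the gas phase: the exo para path, -31.9 kcal/mol, and the endo meta path, -31.8 kcal/mol, and the endo para path, -31.8 kcal/mol, and the exo meta path, -31.7 kcal/mol, about the same.

Back to the transition states, one question at a time. Which new bond has come further? I take the meta pair. At the transition state of the exo meta path, C4-C6 is less advanced than C7-C8, and at the transition state of the endo meta path, C4-C6 is less advanced than C7-C8. I take the para pair. At the transition state of the exo para path, C4-C8 is further along than C7-C6, and at the transition state of the endo para path, C4-C8 is further along than C7-C6.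

How evenly do the two new bonds form across the series? In rising order of the synchronicity at the transition state: the endo meta path, 0.53, and the endo para path, 0.55, about the same; the exo para path, 0.69; the exo meta path, 0.76.

Where does each transition state stand along its path? The transition state is early in all four paths.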